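Two bonds have to be dealt with in `C[Si](C)(C)/[C:8]([CH:1]=[CH2:2])=[CH:3]/[CH3:5]>>C[Si](C)(C)/[C:8](=[CH:1]/[CH3:2])[CH:3]=[CH2:5]`: H5-C5 breaks and H5-C2 forms. As drawn, from left to right, this step is a [1,5]-sigmatropic hydrogen shift. The molecules on the two sides of this step are the same, though atoms have changed places: the step is degenerate.

Take nothing on trust and check the drawing atom by atom. Five carbons make the chain, in the sequence C2, C1, C8, C3, C5. C8 carries the trimethylsilyl group and no hydrogen on either side, and C1 and C3 carry one hydrogen each. On the left C5 holds three hydrogens and C2 holds two; on the right C5 holds two and C2 holds three. The count puts H5 on C5 at the left and on C2 at the right, and C1, C8 and C3 stand between those two carbons in the chain. The drawing moves double bonds as well: C5-C3 rises to a double bond and C3-C8 drops to a single bond, and C8-C1 rises to a double bond and C1-C2 drops to a single bond.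

That is the bookkeeping; the energy is another matter, and a sceptic wants the terms of any number stated. Energies are given in electronic energy at B3LYP-D3(BJ)/def2-SVP in the gas phase and a barrier is counted from the minimum at the reactant end of the path, unless something else is named. The bond orders are of Wiberg's kind, in the IAO basis and the charges are IAO charges.

Now H5 itself. How far does it stand from C5, and how far from C2? 4% of the way along the stretch of the path in which the bonds change, the electronic energy at B3LYP-D3(BJ)/def2-SVP in the gas phase lies 13.8 kcal/mol above the minimum at the reactant end of the path; H5-C2 measures 2.01 Å (bond order 0.05), H5-C5 measures 1.11 Å (0.89).

What does it cost to carry H5 from C5 to C2? The calculation gives a barrier of 33.6 kcal/mol above the minimum at the reactant end of the path, in electronic energy at B3LYP-D3(BJ)/def2-SVP in the gas phase. Beside it stands a barrier of 37.9 kcal/mol above the minimum at the reactant end of the path, in electronic energy at ωB97M-V/def2-TZVP//B3LYP-D3(BJ)/def2-SVP in the gas phase.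

Where on the stretch does the transition state lie, with H5 between C5 and C2? 50% of the stretch of the path in which the bonds change lies before the transition state. How far have H5-C5 and H5-C2 gone in their bond orders at that saddle point? At the transition state the two forming and breaking bonds stand, on average, at 50% of their change in bond order; under 40% counts as early and over 60% as late, so it is central; the per cent of the stretch measures something else, the place on the way. The path runs in one stage.

Check H5 once again, now from the side of C2: how far does it stand from C2, and how far from C5? 96% of the way along the stretch of the path in which the bonds change, the electronic energy at B3LYP-D3(BJ)/def2-SVP in the gas phase lies 13.8 kcal/mol above the minimum at the reactant end of the path; H5-C2 measures 1.11 Å (bond order 0.89), H5-C5 measures 2.01 Å (0.05). The path goes on beyond the point at 96% of that stretch: the energy there is still 13.8 kcal/mol above the minimum at the product end of the path. The computed balance is a 0.0 kcal/mol reaction energy between the minima at the two ends of the path, in electronic energy at B3LYP-D3(BJ)/def2-SVP in the gas phase.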